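`[CH:1]#[N+:7][S-:5].CC[CH:4]=[C:2](C)C>>CC[C@H:4]1[S:5][N:7]=[CH:1][C:2]1(C)C`

`C[C:1]#[N+:7][S-:5].CC[CH:4]=[C:2](C)C>>CC[C@@H:4]1[S:5][N:7]=[C:1](C)[C:2]1(C)C`

The pair shown is made of two reactions of a single class: from left to right as drawn, a 1,3-dipolar cycloaddition of a nitrile sulfide to an alkene each time.

The single change between the two structures is on C1: the hydrogen member has a hydrogen atom there, the methyl member a methyl group. Each left-hand side holds two separate molecules. One is the nitrile sulfide, a chain of C1, N7 and S5, drawn with a triple bond C1-N7, a positive charge on N7 and a negative charge on S5. The other is the same six-carbon alkene in both reactions, with its double bond between C2 and C4. Each right-hand side holds one neutral molecule with a ring of five atoms. For both members the new bonds are C1-C2 and S5-C4. No link between two atoms is gone from the drawing, yet C2-C4 drops to a single bond, and C1-N7, triple on the left-hand side, is a double bond on the right-hand side. The two formal charges on N7 and S5 are gone as well. The changed group stands directly on C1, an atom whose bonds change, on both sides: at the end of the triple bond on the left-hand side, and on the ring carbon between N7 and C2 on the right-hand side.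

One definition serves both members: right-hand side less left-hand side, taken between the separate, relaxed molecules of the two sides; the same structures, those optimised in the gas phase, are used in both media; which member has the lower, that is the more negative, reaction energy is said only for differences above 1.0 kcal/mol; what is compared throughout is the electronic reaction energy at B3LYP-D3(BJ)/def2-SVP.

In the gas phase, -45.2 kcal/mol is computed as the reaction energy of the hydrogen member, -42.0 kcal/mol as that of the methyl member: the hydrogen member is lower in reaction energy by 3.2 kcal/mol.

The hydrogen member's reaction energy in a conductor-like polarizable continuum model of acetonitrile amounts to -43.7 kcal/mol, the methyl member's to -39.2 kcal/mol, so that the hydrogen member lies 4.5 kcal/mol lower.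

Run the methyl member's reaction forwards and the hydrogen member's backwards, on paper: the energy of that exchange is the methyl member's reaction energy less the hydrogen member's.

On going from the gas phase to the conductor-like model of acetonitrile the reaction energy of the hydrogen member shifts by +1.5 kcal/mol, the one of the methyl member by +2.8 kcal/mol: the difference goes from +3.2 kcal/mol to +4.5 kcal/mol, a change of 1.3 kcal/mol.

For this class the count runs over 1,131 pairs, which draw on 621 reactions: one reaction energy shifts by 2.7 kcal/mol and a pair's difference by 0.8 kcal/mol (median sizes); in eight pairs out of ten the difference changes by 1.6 kcal/mol at most; a lower member can be named in the gas phase in 879 pairs: in the conductor-like model of acetonitrile the same member is lower in 811, the other in 2, and the call is too close in 66; this pair is part of that count.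

If a further pair from the class is to be judged, estimate the difference in the conductor-like model of acetonitrile by the one in the gas phase; eight times out of ten the two lie within 1.6 kcal/mol; the ranking is kept in 811 of 879 ranked pairs; single reaction energies are shifted at least twice as much, 2.7 kcal/mol against 0.8 kcal/mol in the median; what is measured is the change of medium, not the error of the continuum model.

This pair's own difference changes by 1.3 kcal/mol between the two settings, within the rule's 1.6 kcal/mol; the ranking is the same both times: the hydrogen member lies lower in the gas phase and in the conductor-like model of acetonitrile.

How often such an estimate holds was counted on some computed cases of the class; for further cases it may hold less often.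

The gas-phase reaction energies are better taken from ωB97M-V/def2-TZVP, which on the same geometries gives -52.9 kcal/mol for the hydrogen member and -49.9 kcal/mol for the methyl member.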